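One group other than hydrogen sits on the reacting carbons of `C[C:7]1=[CH:8][CH2:9][CH2:4]1>>C[C:7]([CH:8]=[CH2:9])=[CH2:4]`: a methyl group on C7. The left-hand structure, `C[C:7]1=[CH:8][CH2:9][CH2:4]1`, is a methyl-substituted ring of four carbon atoms. The right-hand structure, `[CH2:9]=[CH:8][C:7](=[CH2:4])C`, is isoprene, an open chain with two carbon-carbon double bonds joined through a single bond and the methyl group on one of its inner carbons. Going round the ring of the reactant, the atoms stand in the order C7, C8, C9, C4, and C4 is bonded back to C7. C7 bears the methyl group and is doubly bonded to C8, which bears one hydrogen. C9 and C4 are both methylene carbons, singly bonded to each other. The two methylene carbons differ in their surroundings as drawn: C4 is attached to the carbon that bears the methyl group, and C9 is attached to the carbon that bears a hydrogen. As drawn, from left to right, this step is an electrocyclic ring opening of a cyclobutene.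

The drawn change is confined to the four labelled carbons. C9-C4 breaks, and it is the one bond that is lost. Three further bonds change their order. C9-C8 rises to a double bond. C7-C4 rises to a double bond. C8-C7 drops to a single bond. The former ring neighbours C9 and C4 thereby become the two methylene ends of the chain, C9 attached to C8 and C4 attached to C7. C8 becomes the inner carbon with one hydrogen, and C7 the inner carbon with the methyl group. These two inner carbons stay bonded to each other, now through the single bond between the two double bonds. The methyl group stays on C7 on both sides of the arrow, and each labelled carbon keeps the hydrogens it has in the reactant. The two structures are isomers, each with five carbons and eight hydrogens. Every atom in them apart from hydrogen is carbon, and each structure is neutral as drawn.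

How far a bond has come means the share that it has made of its change in Wiberg bond order between the path's two ends; energies are electronic, at B3LYP-D3(BJ)/def2-SVP, in the gas phase, counted from the minimum at the reactant end of the path. The barrier comes to 36.9 kcal/mol, the reaction energy to -6.2 kcal/mol. The saddle point has C9-C4 at 2.15 Å (bond order 0.62). 41%: so far the breaking bond has come at the saddle point; over 210 steps of the class, computed alike, the median is 45%, and the middle eight tenths run from 41% to 49%: this step lies at the lower edge of that span, within a point of its end. Of these steps the half with a reaction energy of -9.5 kcal/mol or under has its saddle points at a median of 46%, the other half at 43%: 3 points apart, the more downhill half the further along, but step by step no tie bears it out (a correlation of +0.08 between reaction energy and progress): in this class the two halves do not part clearly; this step is of the less downhill half. Three classes, computed alike and ordered by their median reaction energies, each with that median and, behind it, the median of how far the bonds have come at its saddle points: 166 steps of the kind a 1,3-dipolar cycloaddition of a nitrile ylide to an alkene: -61.9 kcal/mol, 23%; 36 steps of the kind a transfer of two hydrogens from an amine borane to an imine: -19.1 kcal/mol, 38%; this step's own class, 210 steps: -9.5 kcal/mol, 45%. Eight of ten or more of the steps of this step's class keep within 4 points of its median; allow for as much on a next step of the class. At the more reliable ωB97M-V/def2-TZVP the median reaction energy for the 1,3-dipolar cycloaddition of a nitrile ylide to an alkene would be about -70 kcal/mol in place of -61.9 kcal/mol.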